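Let us take this case slowly, and let us start with what is drawn. One reactant is `C/[N+:4]([CH2-:6])=[CH:8]\C#N`. Look at its three central atoms: N4 carries a formal positive charge and a methyl group, C6 is a methylene end with a formal negative charge, and C8 is a carbon with one hydrogen and a cyano group. The other reactant is `COC[C:9]#[CH:3]`, an alkyne. Its C3 is the terminal carbon and bears only hydrogen, while C9 bears a methylene group that leads on to a methoxy group.

What comes out? The product is `COC[C:9]1=[CH:3][C@@H:8](C#N)[N:4](C)[CH2:6]1`, a five-membered ring. Read round it: C9, C3, C8, N4, C6 and back to C9. Two bonds are new. C8-C3 forms, joining the carbon with the cyano group to the terminal alkyne carbon. C6-C9 forms, joining the methylene end to the substituted alkyne carbon. In the drawing the triple bond C3-C9 ends up as a double bond inside the ring, the double bond N4-C8 becomes a single bond, and the formal charges on N4 and C6 are gone.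

That leaves you with three questions. Where on the path does the transition state lie? How high is it? And do the two new bonds change one by one, or side by side? We walk the path from the reactant end and pick up the answers as we go.

Two conventions before any number. On energies, barriers are counted from the complex of the two partners; unless something else is named they are given in electronic energy, in the gas phase, at B3LYP-D3(BJ)/def2-SVP. On the electronic bookkeeping, charges are IAO charges and bond orders are Wiberg bond orders in the IAO basis.

Begin near the reactant end and look at the two gaps that have to close, from C8 to C3 and from C6 to C9. 2% into the stretch of the path in which the bonds change, the electronic energy at B3LYP-D3(BJ)/def2-SVP in the gas phase stands at 1.8 kcal/mol above the complex of the two partners; C8-C3 is 2.80 Å long (bond order 0.06), C6-C9 is 2.84 Å long (0.05).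

Now, where is the top? According to the calculation, the transition state lies at 35% of the stretch of the path in which the bonds change. How does that count as a position? Judged by how far the bond changes have come, the transition state is early. And what do the two carbon-carbon contacts look like there? 35% into the stretch of the path in which the bonds change, the electronic energy at B3LYP-D3(BJ)/def2-SVP in the gas phase stands at 4.9 kcal/mol above the complex of the two partners; C8-C3 is 2.45 Å long (bond order 0.22), C6-C9 is 2.40 Å long (0.23). You asked about the order of the two bonds, and here is what can be said: C6-C9 and C8-C3 are about equally far along at the transition state. Is there any second act hidden in the path? The path has a single stage.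

How high is the top, then? The optimised path yields a barrier in electronic energy above the complex of the two partners at B3LYP-D3(BJ)/def2-SVP in the gas phase that comes to 4.9 kcal/mol. Single points on the same geometries yield a barrier in electronic energy above the complex of the two partners at ωB97M-V/def2-TZVP//B3LYP-D3(BJ)/def2-SVP in the gas phase that comes to 6.0 kcal/mol.

Move on past the summit, toward the ring. Keep your eye on the same two contacts, and on where the energy stands with respect to the starting complex. 75% into the stretch of the path in which the bonds change, the electronic energy at B3LYP-D3(BJ)/def2-SVP in the gas phase stands at 23.8 kcal/mol below the complex of the two partners; C8-C3 is 1.95 Å long (bond order 0.75), C6-C9 is 1.80 Å long (0.82).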